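`COC(=O)C[C:5]1=[C:3](Cl)[CH2:6][O:1][C:7](=O)[CH2:9]1`

In the reactant, a chlorine atom sits on C3 and a methylene group carrying a methyl ester sits on C5, while the ring carbonyl carbon C7 is bonded to O1 and to the methylene carbon C9, and O1 is also bonded to the methylene carbon C6. The reaction as drawn is `COC(=O)C[C:5]1=[C:3](Cl)[CH2:6][O:1][C:7](=O)[CH2:9]1>>COC(=O)C[C:5]([C:3](Cl)=[CH2:6])=[CH2:9].O=[C:7]=[O:1]`. The step drawn here, read from left to right, is a retro-hetero-Diels-Alder loss of carbon dioxide from a 3,6-dihydro-2-pyranone to a diene. The reactant `COC(=O)C[C:5]1=[C:3](Cl)[CH2:6][O:1][C:7](=O)[CH2:9]1` is a cyclic ester with one six-membered ring and one carbon-carbon double bond in that ring. The product side holds two separate molecules: the open-chain diene `[CH2:6]=[C:3](Cl)[C:5](=[CH2:9])CC(=O)OC` and carbon dioxide `O=[C:7]=[O:1]`. The ring opens at two places: C9-C7 breaks, and C6-O1 breaks. No new bond joins two atoms that were unconnected in the reactant; the new multiple bonds stand between atoms already bonded. C9-C5 rises to a double bond, and C3-C6 rises to a double bond. C5-C3 drops to a single bond, and it links the two alkene units of the diene, with C9 and C6 as the methylene ends. O1-C7 rises to a double bond, and C7 then carries two double bonds to oxygen. One set of geometries, optimised at B3LYP-D3(BJ)/def2-SVP, serves both levels; each reaction energy is taken between the separate, relaxed molecules of the two sides; the energies are electronic, in the gas phase. This step's reaction energy reads 0.7 kcal/mol at B3LYP/def2-SVP and 4.2 kcal/mol at B3LYP-D3(BJ)/def2-SVP; that is a shift of +3.5 kcal/mol. Within the class, over 492 counted steps, the same change of level shifts the reaction energy by +4.3 kcal/mol in the median, by +3.6 kcal/mol to +5.9 kcal/mol in eight of ten; this step, one of those counted, lies under that span. For a further step in this class, its reaction energy at B3LYP/def2-SVP plus 4.3 kcal/mol stands for the one at B3LYP-D3(BJ)/def2-SVP, give or take 1.6 kcal/mol, that span's farthest reach from its median; the margin tells how well the one level can stand in for the other in this class, not how accurate either is. Worked on this step, 0.7 kcal/mol plus 4.3 kcal/mol makes 5.0 kcal/mol; the calculation at B3LYP-D3(BJ)/def2-SVP has 4.2 kcal/mol; 0.8 kcal/mol apart, inside the margin; a step beyond the span's end nearer the median can still lie inside the margin, which is the span's longer side.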